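A: The forecaster could see the drawn structures and which bonds change, and it could see no calculated number. The step as drawn: `O=[C:3]([O-:6])/C=C/c1cn(c2ccc(cc21)C)Cc1ccccc1F.Fc1ccc(cc1)[CH2:7][Br:1]>>c1c(c(Cn2cc(/C=C/[C:3]([O:6][CH2:7]c3ccc(F)cc3)=O)c3c2ccc(c3)C)ccc1)F.[Br-:1]`.

B: What is on each side?

A: The substrate carries a carboxylate at the end of a vinyl arm on an indole ring, and a fluorobenzyl group is bonded to the ring nitrogen. O6 is one of the two carboxylate oxygens. The fluorobenzyl bromide has C7 as its methylene carbon, bonded to Br1 and to a ring with a para fluorine. O6-C7 forms and C7-Br1 breaks, giving an ester and bromide. The drawing shows a halide displacement at carbon by a carboxylate.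

B: What did the forecaster make of the height?

A: The forecaster reasoned that a bare carboxylate would be a strong nucleophile. It thought bromide an excellent leaving group. It expected a clearly exothermic step. The forecaster argued that carboxylate charge was less reactive than that of an alkoxide. It judged the vinyl indole arm too remote to weaken the nucleophile much. The forecaster reasoned that the ring at C7 would help at the saddle point. It thought the para fluorine would have little net effect.

B: And the two bonds at C7?

A: The forecaster inferred an early transition state on the bromide side from that exothermic step. It also thought benzylic systems tended to be loose there. It expected C7-Br1 to be stretched and O6-C7 to stay well above its final length.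

B: Where do the numbers come from?

A: OrbMol v2 (a neural network potential) produced both geometries and energies. The scale is gas-phase electronic energy, from the partners' complex, if nothing else is said.

B: How large is the barrier?

A: The calculation finds a barrier of 13.2 kcal/mol. The blind guess of 11.0 kcal/mol for the barrier proved 2.2 kcal/mol too low. The path was traced from one starting conformer.

B: What is the arrangement around C7 in the transition structure?

A: The optimised structure shows O6-C7-Br1 at 168° in the transition state.

B: And the bonds there?

A: GFN2-xTB supplied charges and Wiberg bond orders. The saddle point carries an O6-C7 bond order of 0.30 at the saddle point and a C7-Br1 bond order of 0.48, beside a C3-O6 bond order of 1.31.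

B: Now the lengths, starting with the new bond.

A: The computed structures show O6-C7 of length 1.46 Å at the product end of the path and an O6-C7 distance of 2.04 Å at the transition state. The forecast of 2.05 Å for O6-C7 was 0.01 Å too long.

B: And the bond to bromine?

A: The two pictures here are a C7-Br1 distance of 1.99 Å at the start of the path and a C7-Br1 distance of 2.49 Å in the transition state. The forecast of 2.31 Å for C7-Br1 was 0.18 Å too short. The potential aims to copy ωB97M-V with def2-TZVPD.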